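The question is what barrier and what transition-state bond lengths belong to the step `COc1cc(cc(OC)c1OC)Cc1[c:6](nc(N)nc1N)[Cl:5].n1[n-:8]ccc1>>c1(Cc2c(nc(N)n[c:6]2-[n:8]2cccn2)N)cc(c(OC)c(OC)c1)OC.[Cl-:5]`.

The forecaster could see the structures, the bonds that change, the level and the medium; it could see no number of the calculation. As drawn, N8 of the pyrazolide carries the negative charge, and C6 of the pyrimidine ring carries Cl5. The new bond C6-N8 forms, and C6-Cl5 breaks to release chloride.

The drawing shows an attack by an anion on an aromatic carbon that bears a halogen.

The forecaster reasoned that the ring nitrogens would activate C6 and help to spread the negative charge in the ring. It argued that the two amino groups would make the ring much less willing to accept charge. The forecaster judged the delocalised pyrazolide to be only a moderate nucleophile. It reasoned that the anion would bind to polarised hydrogens of the substrate in the gas phase. That binding would have to be partly given up at the transition state, which would raise the barrier. The forecaster thought that a bare anion in the gas phase and a decent leaving group in chloride would work against this. It pictured C6-N8 as substantially developed at the saddle point. The forecaster expected C6-Cl5 to be moderately stretched, with the departure of chloride incomplete at the top of the barrier.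

Behind both energies and geometries stands the neural network potential OrbMol v2. The scale is gas-phase electronic energy, from the two partners' complex.

The height of the barrier comes first: the calculation yields a 14.3 kcal/mol barrier. The blind forecast of 22.0 kcal/mol for the barrier lies 7.7 kcal/mol over the calculated value. Next comes a reaction energy that comes to -27.3 kcal/mol from one end of the path to the other, the products lying together as one complex. The barrier is counted from a single arrangement and conformer of the partners, and a lower one is not ruled out.

For the electronic picture of the saddle point, bond orders (Wiberg) and charges come from GFN2-xTB. Between the partners, the pyrazolide has given up electron density at the transition state, and the substrate has taken up electron density at the transition state. The two changing bonds appear there as C6-N8 with a bond order of 0.41 at the transition state and C6-Cl5 with a bond order of 0.85.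

The geometry of the saddle point has C6-N8 at 1.95 Å in the transition structure. The forecast of 1.85 Å for C6-N8 is 0.10 Å shorter than the calculated value. In the product, the new bond appears with C6-N8 measuring 1.42 Å at the path's end.

The carbon-chlorine bond of the reactant shows a C6-Cl5 length of 1.75 Å at the reactant end of the path. The saddle point has a C6-Cl5 separation of 1.82 Å at the transition state. The forecast of 2.05 Å for C6-Cl5 is 0.23 Å longer than the calculated value. The potential imitates ωB97M-V with def2-TZVPD. To match DFT on like steps, the energy of the saddle point was lowered by three tenths of a kcal/mol.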